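`C[N+:7](C)([C@@H:8](c1ccccc1)[CH:1]=[CH2:9])[O-:2]`

Two bonds to settle, C9-O2 and C8-N7, in this reaction: `C[N+:7](C)([C@@H:8](c1ccccc1)[CH:1]=[CH2:9])[O-:2]>>C[N:7](C)[O:2][CH2:9]/[CH:1]=[CH:8]\c1ccccc1`. As drawn, from left to right, this step is a [2,3]-Meisenheimer rearrangement of an allylic amine oxide. The reactant carries a positive formal charge on N7 and a negative one on O2, its only oxygen. N7 has four partners: two methyl groups, O2 and C8. C8 is a stereocentre bearing one hydrogen, a phenyl ring and C1, and C1 is doubly bonded to the terminal methylene carbon C9. The reacting atoms run as a chain: O2, N7, C8, C1, C9. The two ends of that chain meet: C9-O2 forms, and C8-N7 breaks in the same step. Between them, C1-C8 rises to a double bond and C9-C1 drops to a single bond. The product has no formal charges. In it, O2 links N7 to C9, and C9 is a methylene carbon bound to C1. C8 bears the phenyl ring and one hydrogen, and the phenyl ring and C9 stand cis across the new double bond. C8 is no stereocentre here. Barriers are told in electronic energy, at B3LYP-D3(BJ)/def2-SVP; no structure was relaxed in a solvent model: each such model acts on the gas-phase geometries as they are; every barrier is taken from the reactant at its lowest located minimum. This step's barrier is 11.2 kcal/mol in the gas phase and 13.9 kcal/mol in a conductor-like polarizable continuum model of acetonitrile, and the shift is +2.7 kcal/mol. Taking the 91 counted steps of the class together, the shifts centre on a median of +4.3 kcal/mol, with eight of ten inside +2.1 kcal/mol to +5.6 kcal/mol; this step belongs to those counted and lies within that span. Where a further step of this class comes in, the barrier in the gas phase plus 4.3 kcal/mol serves as the estimate of the one in the conductor-like model of acetonitrile, plus or minus 2.2 kcal/mol, the farthest that the span runs from its median; the margin is on the shift alone, not on how true the continuum model is; with 2.2 kcal/mol of margin on 4.3 kcal/mol, eight cases of ten share the sign of the shift, while its size runs from +2.1 kcal/mol to +5.6 kcal/mol: which way is settled, how far is not. On the present step 11.2 kcal/mol plus 4.3 kcal/mol comes out at 15.5 kcal/mol, and the calculation in the conductor-like model of acetonitrile has 13.9 kcal/mol, a distance of 1.6 kcal/mol, inside the margin; had nothing been added, 2.7 kcal/mol would lie between the two. On the same geometries the more reliable ωB97M-V/def2-TZVP gives this step a gas-phase barrier of 22.9 kcal/mol.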